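How high a barrier separates the three reactants from their products? The step as drawn is this: `COC(=O)C1=CO[C@@H](O[C@@H]2O[C@H](CO)[C@@H](O)[C@H](O)[C@H]2O)[C@H]2[C@@H]1CC[C@]2(C)[OH:1].CC(C)[C:2](=O)[n+:5]1ccc(N2CCCC2)cc1.CC(C)C(=O)[O-:4]>>COC(=O)C1=CO[C@@H](O[C@@H]2O[C@H](CO)[C@@H](O)[C@H](O)[C@H]2O)[C@H]2[C@@H]1CC[C@]2(C)[O:1][C:2](=O)C(C)C.CC(C)C(=O)[OH:4].c1c[n:5]ccc1N1CCCC1`. As drawn, the step is an acyl transfer from an acyl pyridinium ion to an alcohol, with a carboxylate taking the proton.

Before any number, what do the structures themselves say? O1-C2 forms and C2-N5 breaks: in the reactants C2 is bonded to N5, in the products to O1. O1-H1 breaks and H1-O4 forms: the hydroxyl hydrogen of the substrate sits on O4 in the products.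

What stands around these atoms? The substrate contains a five-membered carbon ring. O1 stands on a carbon of that ring, and this carbon bears a methyl group and no hydrogen. The substrate carries further hydroxyl groups, and none of them bears a label. C2 carries a doubly bonded oxygen and an isopropyl group. The isobutyryl pyrrolidinopyridinium has a six-membered ring with a pyrrolidine ring attached through its nitrogen. N5 lies in that six-membered ring and bears the formal positive charge; O4 bears the formal negative charge of the isobutyrate.

The drawings leave three things open. How long is each changing bond at the saddle point? How much bonding does each have there? How high does that transition state stand?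

A length means little without a reference. The bonds that must break measure C2-N5 at 1.46 Å at the path's reactant end and O1-H1 at 0.99 Å at the reactant end. The optimised saddle point has 1.76 Å for O1-C2 and 1.25 Å for H1-O4 and 1.57 Å for C2-N5 and 1.16 Å for O1-H1. As a reference for the bonds that form, the computation gives O1-C2 of length 1.33 Å at the path's end and H1-O4 at 1.01 Å at the end of the path.

Lengths are one measure; what do the bond orders add? Here bond orders are Wiberg's, by GFN2-xTB. The bonds that form carry a bond order of 0.50 for O1-C2 at the transition state and a bond order of 0.36 for H1-O4. The bonds that break carry a bond order of 0.76 for C2-N5 and a bond order of 0.46 for O1-H1.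

That leaves the question at the head of this text. The zero is the minimum on the reactant side, with gas-phase electronic energy; in that minimum the molecules lie together as a single complex. The source of both geometries and energies is OrbMol v2, which is a neural network potential. The potential mimics ωB97M-V/def2-TZVPD. The electronic energies were corrected by a small network trained on similar steps at the potential's target DFT level. For this step the calculation arrives at a barrier that comes to 15.2 kcal/mol. And what is the balance of the step as a whole? It comes out as an energy of reaction of -15.5 kcal/mol between the path's two minima, with the products still together as one complex. A single conformer and arrangement of the partners was followed, and a lower one is not ruled out. The electronic energies include no zero-point energy, and a hydrogen moves in this step. Not drawn is a hydrogen bond at all three points, from a hydroxyl hydrogen that stays on its atom to O4. Not drawn is a hydrogen bond at the end, from the former H1 to N5. The path ends with the pyridine off the carbon, and a shallow adduct in between cannot be ruled out at the reference level.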